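`O=[C:1]1[O:7][C@H:3]2[CH:4]=[CH:5][C@:6]1(Cl)[CH:2]=[C:11]2c1ccco1`

One position varies in this series: the group on C11, which is 2-furyl, cyclopropyl, tert-butyl, 4-nitrophenyl, 4-(trifluoromethyl)phenyl or 2-thienyl. Everything else in the reactant is common to all six members, and the 2-furyl member serves as the example: `O=[C:1]1[O:7][C@H:3]2[CH:4]=[CH:5][C@:6]1(Cl)[CH:2]=[C:11]2c1ccco1>>O=[C:1]=[O:7].Cl[c:6]1[cH:5][cH:4][cH:3][c:11](-c2ccco2)[cH:2]1`.

Read from the left, the drawing shows a six-membered carbon ring made of C2, C3, C4, C5, C6 and C11. A bridge of two atoms, C1 and O7, spans C6 and C3, and C6 also bears the chlorine. Two bonds break, C6-C1 and C3-O7. O7-C1 rises to a double bond, and the bridge leaves as carbon dioxide. The carbon ring remains and appears in the product as a benzene ring with its chlorine and its varied group.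

The varied group stands on neither breaking bond. C11 is bonded to C3, and C2 stands between C11 and C6. As drawn, the six groups form three pairs. The 2-furyl and 2-thienyl groups are five-membered rings with one heteroatom, oxygen or sulfur, and they join C11 through the ring carbon next to it, as in `O=[C:1]1[O:7][C@@H:3]2[CH:4]=[CH:5][C@@:6]1(Cl)[CH:2]=[C:11]2c1cccs1`. The 4-nitrophenyl and 4-(trifluoromethyl)phenyl groups are six-membered carbon rings with a substituent opposite the point of attachment, as in `O=[C:1]1[O:7][C@@H:3]2[CH:4]=[CH:5][C@@:6]1(Cl)[CH:2]=[C:11]2c1ccc([N+](=O)[O-])cc1`. The cyclopropyl and tert-butyl groups join C11 through a saturated carbon, as in `O=C1O[C@H]2C=C[C@]1(Cl)C=C2C1CC1` and `CC(C)(C)C1=C[C@@]2(Cl)C=C[C@@H]1OC2=O`.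

How high is the barrier for each member, and what else changes from one member to another? Throughout, barriers are counted from the reactant at its lowest located minimum; unless something else is named they are given in electronic energy, in the gas phase, at ωB97M-V/def2-TZVP//B3LYP-D3(BJ)/def2-SVP.

Taking the members in neighbouring pairs, the barrier in electronic energy above the reactant at its lowest located minimum at ωB97M-V/def2-TZVP//B3LYP-D3(BJ)/def2-SVP in the gas phase for the 2-furyl member, 20.3 kcal/mol, and that for the cyclopropyl member, 19.6 kcal/mol, are about the same. For the next pair, the barrier in electronic energy above the reactant at its lowest located minimum at ωB97M-V/def2-TZVP//B3LYP-D3(BJ)/def2-SVP in the gas phase for the tert-butyl member, 19.6 kcal/mol, and that for the 4-nitrophenyl member, 19.4 kcal/mol, are about the same. Then, the barrier in electronic energy above the reactant at its lowest located minimum at ωB97M-V/def2-TZVP//B3LYP-D3(BJ)/def2-SVP in the gas phase for the 4-(trifluoromethyl)phenyl member, 19.1 kcal/mol, and that for the 2-thienyl member, 19.9 kcal/mol, are about the same. Across all six, the calculation shows a range of 1.2 kcal/mol between the lowest and the highest value of the barrier in electronic energy above the reactant at its lowest located minimum at ωB97M-V/def2-TZVP//B3LYP-D3(BJ)/def2-SVP in the gas phase in the series. Beside it stands a range of 0.8 kcal/mol between the lowest and the highest value of the barrier in electronic energy above the reactant at its lowest located minimum at B3LYP-D3(BJ)/def2-SVP in the gas phase in the series.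

What of the energy of the whole reaction? The two members with five-membered rings come out at a reaction energy of -47.0 kcal/mol in electronic energy between the separate, relaxed molecules of the two sides at ωB97M-V/def2-TZVP//B3LYP-D3(BJ)/def2-SVP in the gas phase for the 2-furyl member and a reaction energy of -46.9 kcal/mol in electronic energy between the separate, relaxed molecules of the two sides at ωB97M-V/def2-TZVP//B3LYP-D3(BJ)/def2-SVP in the gas phase for the 2-thienyl member. The next pair has a reaction energy of -48.2 kcal/mol in electronic energy between the separate, relaxed molecules of the two sides at ωB97M-V/def2-TZVP//B3LYP-D3(BJ)/def2-SVP in the gas phase for the 4-nitrophenyl member and a reaction energy of -47.9 kcal/mol in electronic energy between the separate, relaxed molecules of the two sides at ωB97M-V/def2-TZVP//B3LYP-D3(BJ)/def2-SVP in the gas phase for the 4-(trifluoromethyl)phenyl member. The remaining pair has a reaction energy of -46.8 kcal/mol in electronic energy between the separate, relaxed molecules of the two sides at ωB97M-V/def2-TZVP//B3LYP-D3(BJ)/def2-SVP in the gas phase for the cyclopropyl member and a reaction energy of -44.8 kcal/mol in electronic energy between the separate, relaxed molecules of the two sides at ωB97M-V/def2-TZVP//B3LYP-D3(BJ)/def2-SVP in the gas phase for the tert-butyl member.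

Turning to the saddle point itself, charges are IAO charges and bond orders are Wiberg bond orders in the IAO basis, at B3LYP-D3(BJ)/def2-SVP. In the calculation, the transition state is central in all six members.

How long are the two breaking bonds there? The optimised structures with five-membered rings show 1.84 Å for C6-C1 and 1.86 Å for C3-O7 at the transition state of the 2-furyl member, and 1.83 Å for C6-C1 and 1.87 Å for C3-O7 at the transition state of the 2-thienyl member. The next pair shows 1.84 Å for C6-C1 and 1.86 Å for C3-O7 at the transition state of the 4-nitrophenyl member, and 1.84 Å for C6-C1 and 1.86 Å for C3-O7 at the transition state of the 4-(trifluoromethyl)phenyl member. The remaining pair shows 1.82 Å for C6-C1 and 1.88 Å for C3-O7 at the transition state of the cyclopropyl member, and 1.81 Å for C6-C1 and 1.89 Å for C3-O7 at the transition state of the tert-butyl member.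

Which charge does the departing oxygen carry at this point, member by member? The five-membered rings give -0.38 e on O7 at the transition state of the 2-furyl member and -0.38 e on O7 at the transition state of the 2-thienyl member. The next pair gives -0.37 e on O7 at the transition state of the 4-nitrophenyl member and -0.38 e on O7 at the transition state of the 4-(trifluoromethyl)phenyl member. The last pair gives -0.39 e on O7 at the transition state of the cyclopropyl member and -0.39 e on O7 at the transition state of the tert-butyl member.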